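Take a look at today's step: `COc1ccc([C:8]#[N+:3][N-:1]/[CH:2]=[N:4]/C)cc1>>COc1ccc(-[c:8]2[n:4](C)[cH:2][n:1][n:3]2)cc1`. You have one bond to make, C8-N4, and the drawing shows no bond that breaks outright. C8 carries the methoxyphenyl ring and N4 carries the methyl group. C2 holds the lone hydrogen and sits between N1 and N4. The open chain runs C8, N3, N1, C2, N4, and C8-N4 joins its two ends. The product has a five-membered ring. The step drawn here, read from left to right, is a ring closure of an N-imidoyl nitrile imine to a 4H-1,2,4-triazole.

What else must change? Look at the bonds along the chain. On the left, C8-N3 is drawn triple, C2-N4 double and N1-C2 single, with a formal plus on N3 and a formal minus on N1. On the right, all three are bonds of the triazole ring, and the formal charges are gone. That leaves you with open questions. How much of C8-N4 exists at the transition state? How far have the three chain bonds moved by then? Does charge pass between C8 and N4?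

Start with the distance. The optimised saddle point has C8-N4 measuring 2.45 Å at the transition state, and the finished ring bond comes to C8-N4 measuring 1.38 Å at the product end of the path.

Now the electronic picture. By bond order is meant the Wiberg bond order in the IAO basis, by charge the IAO charge, at B3LYP-D3(BJ)/def2-SVP. For the new bond, the calculation finds a bond order of 0.19 for C8-N4 at the transition state, and C8-N4 has made 12% of its change in bond order. Along the chain you meet a bond order of 2.21 for C8-N3, a bond order of 1.71 for C2-N4 and a bond order of 1.22 for N1-C2.

And the charge? Take the two atoms in turn. C8 carries a charge of 0.09 e on C8 at the reactant end of the path and a charge of 0.16 e on C8 at the transition state. N4 carries a charge of -0.36 e on N4 at the reactant end of the path and a charge of -0.34 e on N4 at the transition state.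

So where between reactant and product does this structure lie? The transition state is early. Is there any intermediate on the way? The path has a single stage.

Now you need energies, and with them a convention: unless something else is named, an energy here is an electronic energy at ωB97M-V/def2-TZVP on geometries from B3LYP-D3(BJ)/def2-SVP in the gas phase, and a barrier is counted from the minimum at the reactant end of the path. How high is the climb? The calculation gives a 5.0 kcal/mol barrier in electronic energy above the minimum at the reactant end of the path at ωB97M-V/def2-TZVP//B3LYP-D3(BJ)/def2-SVP in the gas phase. And where does the step end? The triazole stands at a reaction energy of -60.0 kcal/mol in electronic energy between the minima at the two ends of the path at ωB97M-V/def2-TZVP//B3LYP-D3(BJ)/def2-SVP in the gas phase.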